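`N[C:8](=O)[CH:9](O)[C:3](O)=[O:6]`

A: Begin with what both reactions share. A carbamoyl carbon, C8, sits on the hydroxy-bearing carbon C9, and C9 is bonded to the carbonyl carbon C3, whose doubly bonded oxygen is O6. In the product C8 is bonded to O6.

B: Which bonds change, then?

A: C8-O6 forms. The bond between C8 and C9 breaks. C3-C9 rises to a double bond, and C3-O6 drops to a single bond. The four reacting atoms make a ring of four at the saddle point. For the hydroxy member the whole step is `N[C:8](=O)[CH:9](O)[C:3](O)=[O:6]>>N[C:8](=O)[O:6]/[C:3](O)=[CH:9]/O`, and for the methyl member `C[C:3](=[O:6])[CH:9](O)[C:8](N)=O>>C/[C:3]([O:6][C:8](N)=O)=[CH:9]\O`.

B: And the one change?

A: The group on C3, hydroxy in `N[C:8](=O)[CH:9](O)[C:3](=[O:6])O` and methyl in `C[C:3](=[O:6])[CH:9](O)[C:8](N)=O`. C3 gains and gives up no bond partner, but it is bonded to both O6 and C9.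

B: What does that do to the barrier? How does O6 look at the saddle point? How far has the breaking bond come?

A: A convention for the energies comes in here: what follows is electronic energy at B3LYP-D3/TZVP in the gas phase wherever nothing else is named, with each barrier counted from the reactant as the data set optimised it on its own. The energies are the RGD1 data set's own, at B3LYP-D3/TZVP; the set assigned each saddle point to its reaction with a trained classifier and reports no path followed from any of them at a DFT level; bond orders and charges are ours, at B3LYP-D3(BJ)/def2-SVP on the data set's geometries. For the barrier the calculation gives that going from the methyl member to the hydroxy member raises the barrier in electronic energy at B3LYP-D3/TZVP in the gas phase (above the reactant as the data set optimised it on its own) by 2.1 kcal/mol, from 69.5 kcal/mol to 71.6 kcal/mol.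

B: Where does each reaction come out in energy?

A: According to the calculation, the reaction energy in electronic energy at B3LYP-D3/TZVP in the gas phase (between the molecules of the two sides, each as the data set optimised it on its own) for the methyl member, 15.5 kcal/mol, is lower than that for the hydroxy member, 23.1 kcal/mol.

B: Now the two saddle points. What do you mean by bond order and charge?

A: A word on terms: by bond order is meant the Wiberg bond order in the IAO basis, by charge the IAO charge, at B3LYP-D3(BJ)/def2-SVP on the data set's geometries. As to position, the transition state is central in both members.

B: The varied group is one bond from C9. How far has the bond from C9 to C8 changed?

A: The calculation finds that the share of its change in bond order that C9-C8 has made at the transition state of the hydroxy member, 72%, is larger than the share of its change in bond order that C8-C9 has made at the transition state of the methyl member, 65%. Within the hydroxy member, C9-C8 is further along than C8-O6 at the transition state of the hydroxy member.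

B: What is alike?

A: By the calculation, the two members are about the same in the share of its change in bond order that C8-O6 has made, the charge on C8 and the charge on C9, all at the transition state.

B: That leaves O6, also one bond from the varied group. What charge does it carry?

A: The calculation gives that the charge on O6 at the transition state of the hydroxy member, -0.50 e, is more negative than that at the transition state of the methyl member, -0.43 e.

B: Does the charge on O6 go along with the barrier here?

A: In this pair the lower barrier in electronic energy at B3LYP-D3/TZVP in the gas phase goes with the less negative charge on O6 at the transition state.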